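Take the reaction as drawn and read it for the groups around the reacting atoms: `C[C@]1(C(F)(F)F)C[C@@H:4]2[N:1]=[N:7][C@H:3]1[CH:5]=[N:6]2>>C[C@]1(C(F)(F)F)C[CH:4]=[N:6][CH:5]=[CH:3]1.[N:7]#[N:1]`. The step drawn here, read from left to right, is a retro-Diels-Alder loss of dinitrogen from the bridged adduct of an azine and an alkene or allene.

What sits on the two carbons that hold the nitrogen bridge? C3 and C4 are the bridgeheads of the bicyclic reactant, and each bears one hydrogen. C3 is bonded to C5 and to the ring carbon that carries a methyl group and a trifluoromethyl group. C4 is bonded to N6 and to a ring methylene. Three bridges of two atoms each join C3 and C4: the azo unit N7-N1, the imine unit C5-N6, and the methylene with the substituted carbon.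

Which bonds change? C3-N7 breaks and N1-C4 breaks, and N7-N1 rises to a triple bond in the departing dinitrogen. C3-C5 rises to a double bond, C4-N6 rises to a double bond, and N6-C5 drops to a single bond. The product ring has six atoms, one of them nitrogen. C3 is now an alkene carbon and C4 an imine carbon, each with one hydrogen.

In the steps of this class one molecule passes through the saddle point; either barrier is a height above the reactant at its lowest located minimum; energies, harmonic frequencies and geometries are from B3LYP-D3(BJ)/def2-SVP, gas phase. At absolute zero the vibrations still hold energy, the zero-point energy; its change up to the saddle point corrects the electronic barrier. With zero-point energy the barrier of this step reads 5.7 kcal/mol, in electronic energy 7.7 kcal/mol: they differ by the correction, -2.0 kcal/mol. The class is counted over 562 steps: their median correction is -1.9 kcal/mol, and four in five of them fall between -2.0 kcal/mol and -1.7 kcal/mol; the step told here lies at the lower end of that range. The electronic barrier of a further step, lowered by 1.9 kcal/mol, estimates the barrier with zero-point energy; the margin, 0.2 kcal/mol, was enough for at least four in five counted steps. Here: 7.7 kcal/mol less 1.9 kcal/mol leaves 5.8 kcal/mol, against 5.7 kcal/mol computed: 0.1 kcal/mol apart, inside the margin.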